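The forecaster could see the two drawn structures, the bonds that change, the level and the medium; it could see no energy, no length and no bond order from the calculation. The reactant is `N#COC/C=C/C1OCCO1`, with labels `C1COC(/[CH:6]=[CH:2]/[CH2:8][O:1][C:5]#[N:9])O1`, and the product is `[CH2:8]=[CH:2][C@H:6]([N:9]=[C:5]=[O:1])C1OCCO1`. In the reactant the cyanate group hangs by O1 on the methylene carbon C8. C8 is joined to C2, and C2 is doubly bonded to C6. C6 carries a five-membered ring with two oxygen atoms, which takes no part in the step. In the product the nitrogen N9 is attached to C6, the group has become an isocyanate, and the double bond lies at the end of the chain. Read off the drawings, N9-C6 forms and O1-C8 breaks. C8-C2 rises to a double bond, and C2-C6 drops to a single bond. C5-O1 rises to a double bond, while the triple bond N9-C5 is drawn double in the product. The atoms O1, C5, N9, C6, C2 and C8 close a ring of six atoms at the transition state.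

From these structures the forecaster reasoned that the shift should be a single pericyclic event with no intermediate. It reasoned that no separation of charge would be required. The forecaster argued that the isocyanate should be considerably more stable than the cyanate, so that the driving force would be large. It thought that the breaking bond would be weakened already by its allylic position. The nitrogen lone pair was thought to be well placed to reach C6. In the forecaster's view the ring on C6 would slightly disfavour positive character at that carbon and would otherwise matter for the new stereocentre alone. The forecaster concluded that both features should push the barrier down, and it expected a single barrier of moderate height. The forecaster inferred that the transition state should lie early because the step should release much energy. The breaking bond was expected to be only moderately stretched there, while the forming bond was expected to be still long. The allyl part was expected to keep the reactant's pattern of double bonds.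

The geometry of the saddle point comes before its energy. It is a first-order saddle point with a single imaginary frequency of 279i cm-1. The bond to be broken starts from O1-C8 measuring 1.48 Å at the reactant end of the path. The optimised saddle point has O1-C8 measuring 2.05 Å at the transition state. On this distance, the forecast of 1.98 Å for O1-C8 came out 0.07 Å too short, which counts as a hit. The nitrogen end of the ring is the other contact to ask about, and the same structure shows N9-C6 measuring 2.46 Å. The forecast of 2.30 Å for N9-C6 came out 0.16 Å too short. For scale, the finished bond appears as N9-C6 measuring 1.45 Å at the product end of the path.

How far have the bonds come at this point? For what follows, the bond orders are of Wiberg's kind, in the IAO basis and the charges are IAO charges, at B3LYP-D3(BJ)/def2-SVP. In the computed structure O1-C8 stands at 61% of its change in bond order at the transition state, and N9-C6 stands at 18% of its change in bond order. Within the allyl part the calculation finds C2-C6 with a bond order of 1.53 and C8-C2 with a bond order of 1.42. For the pair that forms and breaks, the two forming and breaking bonds have made 39% of their change in bond order on average. As to the place of the saddle point on the path, the blind forecast that the transition state would be early holds: the transition state is early.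

The energy remains. By convention, the level is B3LYP-D3(BJ)/def2-TZVP//B3LYP-D3(BJ)/def2-SVP in the gas phase and the energies are given in electronic energy, unless something else is named; a barrier is counted from the reactant at its lowest located minimum. The two sides are separated by a reaction energy of -28.9 kcal/mol in electronic energy between the separate, relaxed molecules of the two sides at B3LYP-D3(BJ)/def2-TZVP//B3LYP-D3(BJ)/def2-SVP in the gas phase. The climb to the six-membered saddle point comes out as a barrier of 12.7 kcal/mol in electronic energy above the reactant at its lowest located minimum at B3LYP-D3(BJ)/def2-TZVP//B3LYP-D3(BJ)/def2-SVP in the gas phase. For this height, the blind forecast of 22.0 kcal/mol for the barrier in electronic energy above the reactant at its lowest located minimum at B3LYP-D3(BJ)/def2-TZVP//B3LYP-D3(BJ)/def2-SVP in the gas phase came out 9.3 kcal/mol too high.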